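`CC(C)O[CH2:7][C:5][Cl:2]`

Let us begin with what stays the same in both reactions. There is a carbon, C5, bonded to just two atoms, C7 and the chlorine Cl2, and a hydrogen, H7, sits on the neighbouring C7. Here is the shift for one of the pair, drawn with its labels: `CC(C)O[CH2:7][C:5][Cl:2]>>CC(C)O/[CH:7]=[CH:5]\[Cl:2]`. H7-C5 forms, H7-C7 breaks, and C7-C5 rises to a double bond. On the board, the product keeps Cl2 on C5, and each end of the new double bond carries one hydrogen and one other substituent.

Now for what differs. In the isopropoxy member, `CC(C)O[CH2:7][C:5][Cl:2]`, C7 carries the oxygen of an isopropoxy group. In the dimethoxymethyl member, `COC([CH2:7][C:5]Cl)OC`, C7 carries a carbon that bears two methoxy groups, and the shift leads to `COC(/[CH:7]=[CH:5]\Cl)OC`. Everything else on the board stays put. The one change sits directly on C7, an atom that loses a bond in this step.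

Let us put the open points as questions. How high is the barrier in each member? Where does each transition state stand between reactant and product? How do the two bonds to H7 compare across the pair?

We take the barrier now. Unless the sentence names something else, read every energy as electronic energy at ωB97M-V/def2-TZVP on geometries from B3LYP-D3(BJ)/def2-SVP in the gas phase and every barrier as measured from the reactant at its lowest located minimum. In the calculation, going from the dimethoxymethyl member to the isopropoxy member lowers the barrier in electronic energy above the reactant at its lowest located minimum at ωB97M-V/def2-TZVP//B3LYP-D3(BJ)/def2-SVP in the gas phase by 7.7 kcal/mol, from 11.5 kcal/mol to 3.8 kcal/mol. Beside that comparison we set another: the barrier in electronic energy above the reactant at its lowest located minimum at B3LYP-D3(BJ)/def2-SVP in the gas phase for the isopropoxy member, 4.5 kcal/mol, is lower than that for the dimethoxymethyl member, 11.8 kcal/mol.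

Let us turn to the two transition states and go through them one bond at a time. By bond order is meant the Wiberg bond order in the IAO basis, at B3LYP-D3(BJ)/def2-SVP. The group we changed stands on C7. The bond to ask about next is H7-C7, the one that breaks at that atom. How long is it, and how far has it come? H7-C7 at the transition state of the dimethoxymethyl member, 1.30 Å, is longer than that bond at the transition state of the isopropoxy member, 1.24 Å, and the share of its change in bond order that H7-C7 has made at the transition state of the isopropoxy member, 33%, is smaller than that at the transition state of the dimethoxymethyl member, 47%.

Now we go to the other end of the moving hydrogen, at C5, where H7-C5 forms. We ask the same two questions. H7-C5 at the transition state of the dimethoxymethyl member, 1.33 Å, is shorter than that bond at the transition state of the isopropoxy member, 1.48 Å, and the share of its change in bond order that H7-C5 has made at the transition state of the isopropoxy member, 30%, is smaller than that at the transition state of the dimethoxymethyl member, 45%.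

Next we stay within one member at a time and set its two bonds to H7 side by side. We take the isopropoxy member. H7-C5 at the transition state of the isopropoxy member, 1.48 Å, is longer than H7-C7, 1.24 Å. H7-C7 and H7-C5 are about equally far along at the transition state of the isopropoxy member, and the transition state of the isopropoxy member is early. Then we take the dimethoxymethyl member. H7-C5 at the transition state of the dimethoxymethyl member, 1.33 Å, and H7-C7, 1.30 Å, are about the same, and the transition state of the dimethoxymethyl member is central.

Where does each shift end? The reaction energy in electronic energy between the reactant and the product, each at its lowest located minimum at ωB97M-V/def2-TZVP//B3LYP-D3(BJ)/def2-SVP in the gas phase for the isopropoxy member, -60.6 kcal/mol, is lower than that for the dimethoxymethyl member, -57.4 kcal/mol.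

Does the share of its change in bond order that H7-C7 has made go along with the barrier in this pair?

In this pair the lower barrier in electronic energy above the reactant at its lowest located minimum at ωB97M-V/def2-TZVP//B3LYP-D3(BJ)/def2-SVP in the gas phase goes with the smaller share of its change in bond order that H7-C7 has made at the transition state.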